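Bonds to make and break, read off `C=[C:1]([N:6]=[C:4](C)C)[O:2]C>>C=[C:1]=[N:6][C:4](C)(C)[O:2]C`: C4-O2 forms, C1-O2 breaks. Steps of two public data sets, computed anew, with the same pattern of forming, breaking and order-changing bonds between the same elements make up its class. The reactant is a neutral, open-chain azadiene: a methylene end doubly bonded to C1, C1 singly bonded to N6, N6 doubly bonded to C4. C1 carries the methoxy group through O2. That gives C1 three neighbours, the methylene carbon, O2 and N6, and no hydrogen. Read from that side, the molecule is an enol ether with O2 as its oxygen. C4 is the imine carbon and carries two methyl groups, also with no hydrogen. N6 has two neighbours, C1 and C4, and no hydrogen. O2 has C1 and its own methyl group. No formal charge appears anywhere, and no ring is drawn.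

Along the chain, C4 lies two bonds from C1, through N6. The methoxy group leaves C1 and ends up on C4, and O2 keeps its methyl group throughout. Both sides hold the same atoms, and the step is an isomerisation. C4-N6 drops to a single bond. C1-N6 rises to a double bond. At the saddle point the reacting atoms C1, O2, C4 and N6 form a ring of four atoms. The methylene end, the two methyl groups on C4 and the methyl group on O2 take part in none of the bond changes.

The product is a neutral, open-chain ketenimine. New in it are the C1-N6 double bond, which gives C1 two double bonds and no oxygen, and a C4 with four single bonds, to O2, N6 and both methyl groups.

Geometries from B3LYP-D3(BJ)/def2-SVP; on them electronic energies in the gas phase, barriers from the minimum at the reactant end of the path. This step's barrier reads 58.0 kcal/mol at M06-2X/def2-TZVP and 55.4 kcal/mol at ωB97M-V/def2-TZVP, a move by -2.6 kcal/mol. The class's own record, 72 steps computed alike: a median move of -3.7 kcal/mol, eight of ten from -4.5 kcal/mol to -2.5 kcal/mol: this step lies inside that span. For a next step of this class computed alike: add the class's median to the barrier at M06-2X/def2-TZVP and allow for 1.2 kcal/mol: in eight of ten or more of these steps the sum lay that near the barrier at ωB97M-V/def2-TZVP. For this step the sum is 54.3 kcal/mol and the barrier at ωB97M-V/def2-TZVP 55.4 kcal/mol: 1.1 kcal/mol apart, within the allowance; with nothing added the two barriers lie 2.6 kcal/mol apart; this step is one of the 72 steps counted.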